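How much of each new bond exists at the saddle point of this step? We put the step on the board: `C/[CH:7]=[N+:9]1\CCC(=O)[N-:4]1.N#CC[N:2]=[CH2:3]>>C[C@@H:7]1[N:9]2CCC(=O)[N:4]2[CH2:3][N:2]1CC#N`. As drawn, from left to right, this step is a 1,3-dipolar cycloaddition of an azomethine imine to an imine. Let us name the molecules: partner A is `C/[CH:7]=[N+:9]1\CCC(=O)[N-:4]1`, which bears N4, C7 and N9, and partner B is `[CH2:3]=[N:2]CC#N`, which bears N2 and C3.

Partner A is a ring of five atoms. N9 carries the positive formal charge and N4 the negative one. C7, double-bonded to N9, bears a methyl group, and a carbonyl group stands next to N4. In partner B, N2 is double-bonded to the methylene end C3 and bears the cyanomethyl group. Two bonds form, C7-N2 and N4-C3. C7-N9 drops to a single bond, and so does N2-C3. The product holds two five-membered rings.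

That leaves us with some open questions. How long are the new contacts at the saddle point? How much has each bond changed? Which partner passes charge to which? What does it cost to bend each partner, and how high is the climb?

In the optimised structure, C7-N2 at the transition state, 2.08 Å, is longer than N4-C3, 1.96 Å. Now for the bond changes: charges are IAO charges and bond orders are Wiberg bond orders in the IAO basis, at B3LYP-D3(BJ)/def2-SVP. The forming bonds show C7-N2 with a bond order of 0.38 at the transition state and N4-C3 with a bond order of 0.47. The two bonds drawn double in the reactants show C7-N9 with a bond order of 1.38 and N2-C3 with a bond order of 1.44. On average the two forming bonds stand at 42% of their change in bond order, and we read a synchronicity of 0.90 at the transition state. As for its place on the path, this is a central transition state, and the path has a single stage.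

Which way does the charge go? We find that partner A has given up 0.12 e of charge at the transition state, and partner B has taken up 0.12 e of charge at the transition state.

We turn to energies. The setting, unless another is named: free energy (harmonic, 1 atm), ωB97M-V/def2-TZVP//B3LYP-D3(BJ)/def2-SVP, the gas phase, with a barrier measured from the complex of the two partners. Among the frontier orbitals, the gap from the HOMO of partner A to the LUMO of partner B at B3LYP-D3(BJ)/def2-SVP, 4.9 eV, is smaller than the gap from the HOMO of partner B to the LUMO of partner A at B3LYP-D3(BJ)/def2-SVP, 6.3 eV. What does the bending cost? The electronic distortion energy of partner B at B3LYP-D3(BJ)/def2-SVP in the gas phase, 10.7 kcal/mol, is smaller than that of partner A, 13.7 kcal/mol. Bent into shape, the two partners have an electronic interaction energy of -25.1 kcal/mol between the two distorted partners at the transition state at B3LYP-D3(BJ)/def2-SVP in the gas phase.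

How high is the climb? The calculation gives a 16.7 kcal/mol barrier at ωB97M-V/def2-TZVP//B3LYP-D3(BJ)/def2-SVP in the gas phase, in free energy (harmonic, 1 atm), above the complex of the two partners. Where does the step end? It closes with a -16.5 kcal/mol reaction energy at ωB97M-V/def2-TZVP//B3LYP-D3(BJ)/def2-SVP in the gas phase, in free energy (harmonic, 1 atm), between the minima at the two ends of the path.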